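Which bonds change in the reaction `[Cl:5][C:4][Cl:7].CC[C:9]#[C:1]c1ccccc1OC>>CC[C:9]1=[C:1](c2ccccc2OC)[C@:4]1([Cl:5])[Cl:7]`, how high is its barrier, and how does the path run?

In the alkyne `CC[C:9]#[C:1]c1ccccc1OC`, C1 bears the ortho-methoxyphenyl ring and C9 bears the ethyl group, and C1 and C9 share the triple bond. The other reactant, `[Cl:5][C:4][Cl:7]`, has C4 with the two chlorine atoms Cl5 and Cl7 on it. The drawn product `CC[C:9]1=[C:1](c2ccccc2OC)[C:4]1([Cl:5])[Cl:7]` holds a three-membered ring of C1, C4 and C9, so C4-C9 and C4-C1 are the two bonds that form, and a double bond joins C9 and C1. The step drawn here, read from left to right, is an addition of a singlet carbene to an alkyne (a cyclopropene forms).

From these structures the forecaster pictured the empty orbital on C4 accepting electrons from the triple bond. It reasoned that C4 should bond to C9 first, because partial positive charge left on C1 would be stabilised by the aryl ring. The forecaster expected C4-C1 to lag behind C4-C9. The aryl group on C1 was thought to push C4 toward C9. The forecaster reasoned that the low-lying pi system of the alkyne should raise the barrier. A figure for the barrier above the weakly bound complex was guessed as well. The forecaster concluded that a strongly exothermic addition should have an early transition state with both forming bonds still long. It expected a single stage, with no hidden intermediate after the saddle point.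

Now to the calculation. The level is B3LYP-D3(BJ)/def2-SVP in the gas phase and the energies are given in electronic energy, unless something else is named; a barrier is counted from the complex of the two partners. Bond orders are Wiberg bond orders in the IAO basis.

For C4 and its contacts with C9 and C1, at 3% of the stretch of the path in which the bonds change the electronic energy at B3LYP-D3(BJ)/def2-SVP in the gas phase is 0.6 kcal/mol above the complex of the two partners, with C4-C9 at 2.76 Å (bond order 0.11), C4-C1 at 2.56 Å (0.11).

Where does the transition state lie? The transition state lies at 30% of the stretch of the path in which the bonds change.

How high is the climb to it? The calculation gives a barrier of 3.8 kcal/mol in electronic energy above the complex of the two partners at ωB97M-V/def2-TZVP//B3LYP-D3(BJ)/def2-SVP in the gas phase. Beside it stands a barrier of 1.9 kcal/mol in electronic energy above the complex of the two partners at B3LYP-D3(BJ)/def2-SVP in the gas phase. The blind forecast of 10.0 kcal/mol for the barrier in electronic energy above the complex of the two partners at B3LYP-D3(BJ)/def2-SVP in the gas phase was 8.1 kcal/mol too high.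

Do the two new bonds change together or one after the other? C4-C1 and C4-C9 are about equally far along at the transition state. C4-C9 is half changed at 53% of the stretch of the path in which the bonds change, and C4-C1 is half changed at 44% of that stretch. Concerning the sequence, the blind forecast that C4-C9 would change before C4-C1 along the path has the numbers leaning against it: they put C4-C1 ahead, though not by enough on every measure for a firm call.

The place of the saddle point comes next: the blind forecast that the transition state would be early holds: judged by how far the bond changes have come at the transition state, 23% on average (under 40% early, over 60% late), the transition state is early; the per cent of the stretch says where it lies on the way, which is another measure. The profile as a whole remains: the blind forecast that the path would run in one stage holds: the path has a single stage.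

Next, for C4-C9 and C4-C1, at 98% of the stretch of the path in which the bonds change the electronic energy at B3LYP-D3(BJ)/def2-SVP in the gas phase is 46.7 kcal/mol below the complex of the two partners, with C4-C9 at 1.58 Å (bond order 0.92), C4-C1 at 1.45 Å (1.00). At 98% of that stretch the path is not yet at its end: the energy there lies 21.3 kcal/mol above the minimum at the product end of the path. The step has a reaction energy in electronic energy between the minima at the two ends of the path at B3LYP-D3(BJ)/def2-SVP in the gas phase that comes to -68.0 kcal/mol.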